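I look at the drawing first: `C/[CH:9]=[CH:6]/[CH:7]=[CH:4]/CO.C[C:1]#[C:2]C#N>>C[C@H:9]1[CH:6]=[CH:7][C@@H:4](CO)[C:2](C#N)=[C:1]1C`. Two bonds have to form, C9-C1 and C4-C2. Nothing is drawn as breaking outright. C9-C6 drops to a single bond. C7-C4 drops to a single bond. C6-C7 rises to a double bond. C1-C2 is drawn triple on the left and double on the right. C1 keeps its methyl group and C2 keeps its cyano group. C9 carries a methyl group and C4 a hydroxymethyl group. Counting round C9, C6, C7, C4, C2 and C1, I get a ring of six atoms in the product. The step drawn here, read from left to right, is a Diels-Alder reaction with an alkyne as the dienophile.

Now the open questions. How high is the climb to the saddle point? Which kind of energy do I quote? From which zero do I count? I fix a convention before I touch a number. Unless something else is named, an energy here is an electronic energy at ωB97M-V/def2-TZVP on geometries from B3LYP-D3(BJ)/def2-SVP in the gas phase and a barrier is counted from the separated molecules. On that footing the calculation gives a 21.5 kcal/mol barrier in electronic energy above the separated molecules at ωB97M-V/def2-TZVP//B3LYP-D3(BJ)/def2-SVP in the gas phase. That is my base number.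

Now I go through the kinds of energy. Zero-point energy is the vibrational energy a molecule holds even at absolute zero. I bring that term in. Now I have a 23.1 kcal/mol barrier in electronic energy with zero-point energy above the separated molecules at ωB97M-V/def2-TZVP//B3LYP-D3(BJ)/def2-SVP in the gas phase. Enthalpy is my next stop. The barrier, counted from the separated molecules, moves by 0.7 kcal/mol when enthalpy takes the place of electronic energy at B3LYP-D3(BJ)/def2-SVP in the gas phase: the two values count as about the same. Free energy is the stop after that. The harmonic treatment gives a 35.9 kcal/mol barrier in free energy (harmonic, 1 atm) above the separated molecules at ωB97M-V/def2-TZVP//B3LYP-D3(BJ)/def2-SVP in the gas phase. The barrier, counted from the separated molecules, rises by 14.4 kcal/mol when free energy (harmonic, 1 atm) takes the place of electronic energy at B3LYP-D3(BJ)/def2-SVP in the gas phase. Now I change the treatment of the low modes. That brings me to a 36.2 kcal/mol barrier in free energy (low modes after Grimme, 1 atm) above the separated molecules at ωB97M-V/def2-TZVP//B3LYP-D3(BJ)/def2-SVP in the gas phase. The standard state is the final switch. With harmonic modes I reach a 34.0 kcal/mol barrier in free energy (harmonic, 1 M) above the separated molecules at ωB97M-V/def2-TZVP//B3LYP-D3(BJ)/def2-SVP in the gas phase. With low modes after Grimme I reach a 34.3 kcal/mol barrier in free energy (low modes after Grimme, 1 M) above the separated molecules at ωB97M-V/def2-TZVP//B3LYP-D3(BJ)/def2-SVP in the gas phase.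

Now the starting point. Until now I counted from the separated molecules. The two partners also form a complex. From that complex I count a 25.0 kcal/mol barrier in electronic energy above the complex of the two partners at ωB97M-V/def2-TZVP//B3LYP-D3(BJ)/def2-SVP in the gas phase. The same complex, in free energy, gives a 29.4 kcal/mol barrier in free energy (harmonic, 1 atm) above the complex of the two partners at ωB97M-V/def2-TZVP//B3LYP-D3(BJ)/def2-SVP in the gas phase. How far apart do the two zeros lie? Counted from the complex of the two partners the barrier in electronic energy at B3LYP-D3(BJ)/def2-SVP in the gas phase is 5.2 kcal/mol higher than counted from the separated molecules. One caution: in a basis of this size each partner borrows the other's basis functions once the two are close, which lowers the complex and the transition state by a few kcal/mol against the separated molecules (basis-set superposition).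

Where does the step lead? The step has a reaction energy that comes to -58.3 kcal/mol in electronic energy between the minima at the two ends of the path at ωB97M-V/def2-TZVP//B3LYP-D3(BJ)/def2-SVP in the gas phase. I also have a reaction energy that comes to -54.1 kcal/mol in electronic energy between the minima at the two ends of the path at B3LYP-D3(BJ)/def2-SVP in the gas phase.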